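`CC(=O)OC[C:9](=[O:8])[CH:1]=[C:2]=[O:4].[CH:3]#[CH:6]>>CC(=O)OC[c:9]1[o:8][cH:3][cH:6][c:2](=[O:4])[cH:1]1`

`Clc1cccc([C:9]([CH:1]=[C:2]=[O:4])=[O:8])c1.[CH:3]#[CH:6]>>Clc1cccc(-[c:9]2[cH:1][c:2](=[O:4])[cH:6][cH:3][o:8]2)c1`

As drawn, from left to right, either reaction is a [4+2] cycloaddition of an alpha-oxoketene with an alkyne to a 4H-pyran-4-one.

The single change between the two structures is the group on C9: the acetoxymethyl member carries an acetoxymethyl group there, a methylene carbon joined to the oxygen of an acetate, and the 3-chlorophenyl member carries a benzene ring with a chlorine at the meta position. In both members C9 bears the carbonyl oxygen O8 and is joined to C1, and C1 is doubly bonded to the ketene carbon C2, which carries O4. The partner in both is acetylene, with its triple bond C3-C6. Two bonds form, O8-C3 and C2-C6, and no bond breaks. The atoms O8, C9, C1, C2, C6 and C3 close a six-membered ring. Within this ring O8-C9 drops to a single bond, C1-C2 drops to a single bond, C9-C1 rises to a double bond, and C3-C6 becomes a double bond. O4 remains on C2 as the ring carbonyl oxygen. C9, the seat of the varied group, lies on neither new bond; it is directly bonded to O8, one end of O8-C3, and to C1, the neighbour of C2. The products are the six-membered pyranones with the acetoxymethyl group or the 3-chlorophenyl group on C9.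

Both media use one set of geometries, optimised in the gas phase; the numbers compared are electronic energies at B3LYP-D3(BJ)/def2-SVP; gaps of 1.0 kcal/mol or less are left uncalled; the two barriers have the same kind of zero: the separated molecules. For the acetoxymethyl member the barrier in the gas phase is 15.9 kcal/mol, for the 3-chlorophenyl member it is 14.6 kcal/mol; between the two lies a gap of 1.3 kcal/mol, the 3-chlorophenyl member being the lower. In a conductor-like polarizable continuum model of acetonitrile, the acetoxymethyl member has a barrier of 18.4 kcal/mol and the 3-chlorophenyl member one of 17.7 kcal/mol: the two lie 0.7 kcal/mol apart, too close to call. The barriers move by +2.5 kcal/mol for the acetoxymethyl member and by +3.1 kcal/mol for the 3-chlorophenyl member between the gas phase and the conductor-like model of acetonitrile; with its sign, as the 3-chlorophenyl member's barrier less the acetoxymethyl member's, the gap reads -1.3 kcal/mol and then -0.7 kcal/mol: a move of 0.6 kcal/mol. Among 299 counted pairs that 216 reactions of the class form, 2.6 kcal/mol is the median size of a barrier's move and 0.4 kcal/mol that of a gap's; eight of ten gaps move by 0.7 kcal/mol or less; the order that is called in the gas phase, in 196 pairs, stands in the conductor-like model of acetonitrile in 170, is turned round in 2 and is too close to call in 24; this pair is one of those counted. For a further pair of this class, the gap in the conductor-like model of acetonitrile is usually found within 0.7 kcal/mol of the gap in the gas phase; the barriers themselves move at least twice as far: 2.6 kcal/mol in the median against 0.4 kcal/mol; what is counted is what the change of medium does to a pair's gap, not the error of the continuum model. Here the gap moves by 0.6 kcal/mol, which is within the allowance of 0.7 kcal/mol; the order of the two is called in the gas phase and too close to call in the conductor-like model of acetonitrile.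

How often such an estimate holds was counted on some computed cases of the class; for further cases it may hold less often.

The gas-phase barriers are better taken from ωB97M-V/def2-TZVP, which on the same geometries gives 22.5 kcal/mol for the acetoxymethyl member and 22.5 kcal/mol for the 3-chlorophenyl member. By those values the two barriers are too close to rank.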